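The bonds that change can be read directly from `O/[CH:7]=[CH:5]/C=C\[CH:8]=[O:1]>>O[CH:7]1[O:1][CH:8]2C=C[CH:5]21`. The open chain carries an aldehyde group at one end and an enol at the other, joined through a cis alkene. In the product a four-membered oxetane ring shares an edge with a cyclobutene ring. C8-C5 forms and C7-O1 forms within the same step, and the reacting atoms make a ring of four atoms at the transition state.

Atom by atom, the IAO charge, at B3LYP-D3(BJ)/def2-SVP, in e at the reactant end of the path, then at the transition state, then at the product end: C5 -0.23, -0.27, -0.14; C7 0.12, 0.31, 0.28; O1 -0.43, -0.60, -0.44; C8 0.23, 0.23, 0.10.

O1 is the carbonyl oxygen of the aldehyde group and becomes the ring oxygen of the oxetane; O1 is more negative at the transition state than at either end of the path: by 0.17 e than at the reactant end, by 0.16 e than at the product end. C7 is the enol carbon that bears the hydroxyl group, and in the product it sits between two oxygen atoms; on the way to the transition state C7 has become more positive by 0.19 e: the largest such shift among the labelled atoms.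

Again reactant end, transition state, product end of the path: the Wiberg orders (IAO basis, at B3LYP-D3(BJ)/def2-SVP) of the bonds that change: C8-C5 0.02, 0.53, 0.96; C7-O1 0.06, 0.32, 0.93; C7-C5 1.63, 1.10, 0.95; C8-O1 1.76, 1.23, 0.93.

C8, the aldehyde carbon, meets C5, the enol carbon next to the hydroxyl-bearing one, while O1 closes onto C7; in the calculation, at the transition state C8-C5, which forms, has gone through 55% of its change in bond order, the most among the bonds that form or break, and C7-O1, which forms, through 29%, the least. C7-O1 and C8-C5 make up 50% and 50% of the stretching of the two forming bonds in the transition state's imaginary mode (910i cm-1): about even shares. The Wiberg orders of an atom's own changing bonds, summed at the reactant end of the path, then at the transition state, then at the product end: O1 (C7-O1 and C8-O1): 1.82, 1.55, 1.86, with its lowest value at the transition state; C7 (C7-O1 and C7-C5): 1.69, 1.42, 1.88, with its lowest value at the transition state. Of every 100 labelled atoms, in the steps computed for this set as this one was, that have two or more changing bonds and are more negative at the transition state than at either end of the path, the sum of these bonds' orders is lowest at the transition state, by 0.10 or more against both ends, in 95, neither lowest nor highest by that much in 5, and highest in 0; O1 is one of the 95 with the lowest sum at the transition state. For the closure of the oxetane ring from the open chain the calculation gives a barrier of 67.2 kcal/mol in electronic energy above the minimum at the reactant end of the path at ωB97M-V/def2-TZVP//B3LYP-D3(BJ)/def2-SVP in the gas phase.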